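`N#Cc1cccc([C@:2]2(C(F)(F)F)[CH2:3][C:7](=O)[O:8]2)c1`

C3-C7 and C2-O8 are the bonds that have to break, and C3-C2 and O8-C7 are the bonds that have to rise to a double bond, in this step: `N#Cc1cccc([C@:2]2(C(F)(F)F)[CH2:3][C:7](=O)[O:8]2)c1>>N#Cc1cccc([C:2](C(F)(F)F)=[CH2:3])c1.O=[C:7]=[O:8]`. As drawn, from left to right, this step is a loss of carbon dioxide from a beta-lactone ([2+2] cycloreversion to an alkene).

The left side holds one molecule, built on a four-membered ring of three carbons and one oxygen. C2 is the ring carbon bonded to O8, and it carries the trifluoromethyl group and an aryl ring. That aryl ring has a cyano group in the meta position to C2. C3 is a methylene carbon with two hydrogens, lying between C2 and C7. C7 is the carbonyl carbon of the lactone: it has a doubly bonded oxygen outside the ring, and its single bond to O8 closes the ring. C2 is drawn with a defined configuration, and it is the one stereocentre of the reactant.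

The right side holds two molecules. One is carbon dioxide, with C7 in the middle, doubly bonded to O8 and to the carbonyl oxygen of the lactone. The other is an alkene with C3 as its methylene end. Its second alkene carbon, C2, bears the trifluoromethyl group and the cyano-substituted aryl ring on the same carbon, and it carries no stereo mark on this side. The ring atoms C2 and C3 belong to the alkene, C7 and O8 to the carbon dioxide.

Reaction energies are differences between the separate, relaxed molecules of the two sides; the geometries come from B3LYP-D3(BJ)/def2-SVP and stay the same at both levels; the comparison is of electronic energies in the gas phase. The reaction energy of this step is -14.9 kcal/mol at B3LYP/def2-SVP, -10.6 kcal/mol at B3LYP-D3(BJ)/def2-SVP; the shift is +4.3 kcal/mol. Over 172 counted steps of this class, the median shift is +4.2 kcal/mol, with eight of ten between +3.4 kcal/mol and +4.8 kcal/mol; among those counted, this step lies inside that span. For a further step of this class, the reaction energy at B3LYP-D3(BJ)/def2-SVP is estimated as the one at B3LYP/def2-SVP plus 4.2 kcal/mol, with a margin of 0.8 kcal/mol (how far that span reaches from its median); such a margin covers the move from one level to the other and says nothing of the error left at the second. For this step the rule yields -14.9 kcal/mol plus 4.2 kcal/mol, that is -10.7 kcal/mol, against -10.6 kcal/mol at B3LYP-D3(BJ)/def2-SVP, 0.1 kcal/mol away, inside the margin.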